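`CCC[C@H:1]1[CH2:2][C@H:3]2[CH:8]=[CH:5][C@@H:4]1[CH:11]=[CH:6]2`

On the board we have a bicyclic skeleton with a propyl group on C1, one of the two saturated carbons of a two-carbon bridge. Its neighbour C2 is a plain methylene. C1 is bonded to the bridgehead C4 and C2 to the bridgehead C3, and each bridgehead also carries two alkene carbons: C8 and C6 on C3, C5 and C11 on C4.

We write the step out: `CCC[C@H:1]1[CH2:2][C@H:3]2[CH:8]=[CH:5][C@@H:4]1[CH:11]=[CH:6]2>>CCC[CH:1]=[CH2:2].[cH:3]1[cH:8][cH:5][cH:4][cH:11][cH:6]1`. Reading across, C3-C2 and C4-C1 break, so the bridge with the propyl group leaves as an alkene, and C1-C2 rises to a double bond. The six carbons left behind, C3, C8, C5, C4, C11 and C6, keep their ring and end as the arene. The step drawn here, read from left to right, is a retro-Diels-Alder loss of an alkene from a bicyclooctadiene to an arene.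

How high is the saddle point of this step? How far does that number differ from one level to the next, and what does each level give for the reaction energy?

The saddle point and the minima on both sides are optimised at B3LYP-D3(BJ)/def2-SVP, and every other level here is a single point on those structures. Barriers are counted from the reactant at its lowest located minimum; unless something else is named they are given in electronic energy, in the gas phase, at B3LYP-D3(BJ)/def2-SVP. On these terms the calculation gives a 28.2 kcal/mol barrier in electronic energy above the reactant at its lowest located minimum at B3LYP-D3(BJ)/def2-SVP in the gas phase. Across the step we have a -6.3 kcal/mol reaction energy in electronic energy between the separate, relaxed molecules of the two sides at B3LYP-D3(BJ)/def2-SVP in the gas phase.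

Now we swap the basis set and leave the rest alone. Computed this way, the step has a 27.9 kcal/mol barrier in electronic energy above the reactant at its lowest located minimum at B3LYP-D3(BJ)/6-31G(d)//B3LYP-D3(BJ)/def2-SVP in the gas phase. Beside it stands a -6.3 kcal/mol reaction energy in electronic energy between the separate, relaxed molecules of the two sides at B3LYP-D3(BJ)/6-31G(d)//B3LYP-D3(BJ)/def2-SVP in the gas phase. In electronic energy in the gas phase, the change from B3LYP-D3(BJ)/def2-SVP to B3LYP-D3(BJ)/6-31G(d)//B3LYP-D3(BJ)/def2-SVP moves the barrier, counted from the reactant at its lowest located minimum, by 0.3 kcal/mol, which counts as about the same.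

Then we go back to the geometry's basis set and take the dispersion term away. Here we get a 29.0 kcal/mol barrier in electronic energy above the reactant at its lowest located minimum at B3LYP/def2-SVP//B3LYP-D3(BJ)/def2-SVP in the gas phase. Alongside comes a -15.0 kcal/mol reaction energy in electronic energy between the separate, relaxed molecules of the two sides at B3LYP/def2-SVP//B3LYP-D3(BJ)/def2-SVP in the gas phase. In electronic energy in the gas phase, the change from B3LYP-D3(BJ)/def2-SVP to B3LYP/def2-SVP//B3LYP-D3(BJ)/def2-SVP moves the barrier, counted from the reactant at its lowest located minimum, by 0.8 kcal/mol, which counts as about the same.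

The dispersion term stays off while the basis set changes again. This gives a 28.7 kcal/mol barrier in electronic energy above the reactant at its lowest located minimum at B3LYP/6-31G(d)//B3LYP-D3(BJ)/def2-SVP in the gas phase. Next to that we write a -15.0 kcal/mol reaction energy in electronic energy between the separate, relaxed molecules of the two sides at B3LYP/6-31G(d)//B3LYP-D3(BJ)/def2-SVP in the gas phase. In electronic energy in the gas phase, the change from B3LYP-D3(BJ)/def2-SVP to B3LYP/6-31G(d)//B3LYP-D3(BJ)/def2-SVP moves the barrier, counted from the reactant at its lowest located minimum, by 0.5 kcal/mol, which counts as about the same.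

Two further levels remain on the board, each with its own functional and basis set. What do they make of this saddle point? We take the Minnesota one to begin with, which comes out with a 32.3 kcal/mol barrier in electronic energy above the reactant at its lowest located minimum at M06-2X/6-311+G(d,p)//B3LYP-D3(BJ)/def2-SVP in the gas phase. Its entry for the two sides is a -2.7 kcal/mol reaction energy in electronic energy between the separate, relaxed molecules of the two sides at M06-2X/6-311+G(d,p)//B3LYP-D3(BJ)/def2-SVP in the gas phase. In electronic energy in the gas phase, the change from B3LYP-D3(BJ)/def2-SVP to M06-2X/6-311+G(d,p)//B3LYP-D3(BJ)/def2-SVP raises the barrier, counted from the reactant at its lowest located minimum, by 4.1 kcal/mol.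

The last entry on the board has a 35.0 kcal/mol barrier in electronic energy above the reactant at its lowest located minimum at ωB97X-D/def2-TZVP//B3LYP-D3(BJ)/def2-SVP in the gas phase. For the two sides we note a -4.3 kcal/mol reaction energy in electronic energy between the separate, relaxed molecules of the two sides at ωB97X-D/def2-TZVP//B3LYP-D3(BJ)/def2-SVP in the gas phase. In electronic energy in the gas phase, the change from B3LYP-D3(BJ)/def2-SVP to ωB97X-D/def2-TZVP//B3LYP-D3(BJ)/def2-SVP raises the barrier, counted from the reactant at its lowest located minimum, by 6.9 kcal/mol.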